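`C1([C@@]([C@@H](O)CCC(=C)C)(C[C@H]2[C@@H](C1)[C:1](C(O2)=O)=[CH2:5])C)=O.C[C:6](C)C`

How long is C5-C6 at the transition state of this step, and how large is the barrier?

The reaction as drawn: `C1([C@@]([C@@H](O)CCC(=C)C)(C[C@H]2[C@@H](C1)[C:1](C(O2)=O)=[CH2:5])C)=O.C[C:6](C)C>>O=C1C[C@H]2[C:1](C(=O)O[C@H]2C[C@]1(C)[C@@H](O)CCC(=C)C)[CH2:5][C:6](C)(C)C`

As drawn, the step is an attack of a carbon radical at the methylene carbon of an alkene that bears a carbonyl group.

Reading the left side: the substrate has a five-membered lactone ring fused to a six-membered ketone ring. Its side chain holds a hydroxyl group and a second carbon-carbon double bond, and this part is the same on both sides of the arrow.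

What sits on the reacting atoms? C1 is a member of the lactone ring and carries the carbonyl carbon of that ring, a further ring carbon, and C5. C5 is the methylene end, with two hydrogens. C6 is the radical carbon of the tert-butyl radical and carries three methyl groups.

Bond changes, straight off the drawing: C5-C6 forms, C1-C5 becomes single, and nothing breaks. In the product, C1 is the radical centre.

Open questions: how long is the new bond at the transition state, and how much has the alkene bond stretched there?

The computation yields C5-C6 measuring 2.38 Å in the transition structure, set against C5-C6 measuring 1.55 Å at the product end. On the alkene side there is C1-C5 measuring 1.32 Å at the start of the path, C1-C5 measuring 1.34 Å at the saddle point and C1-C5 measuring 1.48 Å at the path's product end.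

Now the energies. For everything below, the scale is gas-phase electronic energy, from the two partners' complex. Both energies and geometries were taken from OrbMol v2, a neural network potential.

How high is the climb? The step has a 1.4 kcal/mol barrier. One conformer and arrangement of the partners was followed, and a lower one is not ruled out.

And where does the step end? The calculation assigns it a -29.4 kcal/mol reaction energy from the first minimum to the last. The potential imitates ωB97M-V/def2-TZVPD.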